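One bond is made and one is broken in `C[N+:3](=[CH2:2])[CH-:8]/[CH:7]=[C:1](/C1OCCO1)[CH3:5]>>C[N:3]([CH3:2])/[CH:8]=[CH:7]\[C:1](C1OCCO1)=[CH2:5]`: H5-C2 forms and H5-C5 breaks. As drawn, from left to right, this step is a [1,6] shift of hydrogen from a methyl group, cis to the dipole on the far carbon of the vinyl group, to the methylene end of a vinyl azomethine ylide, giving an N-methyl-1-aminodiene. The reactant carries a formal positive charge on N3 and a formal negative charge on C8. N3 bears a methyl group, a double bond to the methylene carbon C2 and a single bond to C8. C8 holds one hydrogen and is joined to C7, which also holds one hydrogen and stands in a double bond to C1. C1 bears the methyl carbon C5, which holds H5, and a five-membered acetal ring with two oxygen atoms, attached through the ring carbon between those oxygens. The product is neutral, and the former H5 stands on C2, which is a second methyl group on N3. N3-C2 drops to a single bond. C7-C8 and C5-C1 each rise to a double bond, C5 becoming a terminal methylene carbon, and C1-C7 drops to a single bond between them. The geometries come from B3LYP-D3(BJ)/def2-SVP; the barriers, electronic energies in the gas phase, count from the reactant at its lowest located minimum. This step's barrier is 10.0 kcal/mol at M06-2X/def2-TZVP and 9.0 kcal/mol at ωB97M-V/def2-TZVP: it moves by -1.0 kcal/mol. Among the 127 steps of its class computed alike the median move is -0.6 kcal/mol; between -1.2 kcal/mol and 0.0 kcal/mol lie eight of ten: this step lies inside that span. For a next step computed alike expect the barrier at ωB97M-V/def2-TZVP within 0.6 kcal/mol of its barrier at M06-2X/def2-TZVP plus the class's median: no fewer than eight of ten counted steps lay within the allowance. Left as they are, this step's two barriers are 1.0 kcal/mol apart; with the median added the sum reads 9.4 kcal/mol and misses by 0.4 kcal/mol: within the allowance. This step belongs to the 127 steps counted.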